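`COC(=O)CC[C:6][O:2]C.CC[SiH3:1]`

As drawn, the reacting carbon C6 of the first molecule bears a methoxy group through O2 and a chain of two methylene units that ends in a methyl ester group, while the reacting silicon Si1 of the second molecule bears an ethyl group and three hydrogens, one of them H1: `COC(=O)CC[C:6][O:2]C.CC[SiH3:1]>>CC[SiH2:1][C@@H:6](CCC(=O)OC)[O:2]C`. As drawn, from left to right, this step is an insertion of a singlet carbene into the Si-H bond of a hydrosilane. On the left stand two molecules. The carbene `C[O:2][C:6]CCC(=O)OC` has a carbon, C6, with two bonds and no hydrogen. The hydrosilane `CC[SiH3:1]` has its silicon, Si1, in four bonds, and H1 is the one hydrogen of the three that moves. On the right stands one molecule, `CC[SiH2:1][C@@H:6](CCC(=O)OC)[O:2]C`. Two bonds are new in it. C6-Si1 joins the carbene carbon to the silicon, and C6-H1 places on that same carbon the hydrogen that Si1 held on the left. One bond is gone: Si1-H1. The hydrogen count on silicon is three on the left and two on the right, and on C6 it is none on the left and one on the right. C6 now has four bonds, to Si1, the former H1, O2 and a methylene carbon, and the product is drawn with one defined configuration at this centre, given by the stereo mark in its structure. Both reaction energies are differences between the separate, relaxed molecules of the two sides, product side less reactant side; the geometries, the harmonic frequencies and the energies all come from one level, B3LYP-D3(BJ)/def2-SVP in the gas phase; the class is one in which two molecules become one; for the free energies every species is an ideal gas at 1 atm and 298.15 K; the entropy term is minus the temperature times the change of entropy, product side less reactant side, a plus sign for entropy lost. The electronic reaction energy of this step, -67.9 kcal/mol, becomes -50.1 kcal/mol in free energy: the correction amounts to +17.8 kcal/mol. The entropy term, taken alone, is +13.3 kcal/mol: joining two molecules into one turns translation and rotation into vibration; the rest of the correction, +4.5 kcal/mol, is zero-point energy and thermal enthalpy. Over 30,148 computed steps of every class in which two molecules become one (up to 28 non-hydrogen atoms), the corrections have +18.1 kcal/mol as their median, and four in five of them lie from +16.0 kcal/mol to +19.8 kcal/mol; where no class is known, the rule by the count of molecules serves: add 18.1 kcal/mol to the electronic reaction energy and keep a margin of 2.1 kcal/mol. That margin comes from the classes counted, most of them cycloadditions, and does not hold for every class: many steps that join two molecules add only about 15 kcal/mol. Taken by itself, this class has 41 counted steps with a median correction of +16.6 kcal/mol, and +15.4 kcal/mol to +18.3 kcal/mol holds four in five; the step told here stands inside that range. With the class known, add 16.6 kcal/mol to a further step's electronic reaction energy to get the one in free energy, with a margin of 1.7 kcal/mol, and at least four in five of the counted corrections lie that near the median; it is the correction's spread that the margin measures: how accurate the reaction energy is at this level is another matter. For this step the estimate by the count of molecules is -49.8 kcal/mol, the computed value -50.1 kcal/mol: 0.3 kcal/mol away, inside the count's margin of 2.1 kcal/mol. With the class's median instead, -67.9 kcal/mol plus 16.6 kcal/mol makes -51.3 kcal/mol, 1.2 kcal/mol away from the computed -50.1 kcal/mol, inside the class's margin of 1.7 kcal/mol; on this step the rule by the count of molecules is the closer of the two.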